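The forecaster had before it the drawn structures, the list of bonds that change, the level of theory and the medium, and the questions to be answered; no energy, length or bond order was available to it. What the drawing offers is this. The reactant `[H]/[N:9]=[C:3](/C=C)[CH:6](O)[CH2:8][NH2:2]` carries an imine nitrogen N9 on C3, a vinyl group on the same carbon, a hydroxyl group on C6, and a methylene carbon C8 that bears the primary amine N2 with its hydrogen H2. The products are `C=C/[C:3]([NH2:9])=[CH:6]\O` and `[NH:2]=[CH2:8]`. To get from one side to the other, N2-H2 breaks, N9-H2 forms and C6-C8 breaks. As drawn, C8-N2 rises to a double bond, C6-C3 rises to a double bond, and C3-N9 drops to a single bond. The atoms H2, N2, C8, C6, C3 and N9 can be traced as a closed loop, and the reacting atoms form a ring of six atoms at the transition state.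

From this the forecaster reasoned toward a barrier by weighing helps against costs. It thought that the hydroxyl group on C6 and the vinyl group on C3 would stabilise the fragment left behind. The forecaster judged the amine a good source of the migrating hydrogen, and it thought the imine nitrogen basic enough to pull that hydrogen across. These features should bring the barrier under that of a plain hydrocarbon fragmentation of the same kind. The forecaster argued that the cost would nevertheless stay considerable, because a carbon-carbon single bond would have to be broken with scant ionic assistance in the gas phase. As to geometry, the forecaster pictured all the changes going on within one ring. The carbon-carbon bond was expected to be stretched past the midpoint of its breaking. The hydrogen was expected to stand roughly midway in its transfer from the amine nitrogen. The forecaster concluded that the saddle point would lie centrally between reactant and product.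

The geometry can be taken up bond by bond, beginning with the hydrogen that migrates. The optimised structures have N2-H2 at 1.02 Å at the reactant end of the path, and along the path this bond stretches to reach N2-H2 at 1.23 Å at the transition state. On this distance, the forecast of 1.30 Å for N2-H2 is 0.07 Å longer than the calculated value and counts as a hit. On the acceptor side the saddle point shows N9-H2 at 1.37 Å, against N9-H2 at 1.03 Å at the product end of the path.

The carbon-carbon bond is the other breaking bond. It starts with C6-C8 at 1.55 Å at the reactant end of the path, and the calculation places C6-C8 at 2.29 Å at the transition state. The forecast of 2.10 Å for C6-C8 is 0.19 Å shorter than the calculated value.

Lengths of bonds between different elements are awkward to set side by side, and bond orders offer a common scale. For what follows, by bond order is meant the Wiberg bond order in the IAO basis, by charge the IAO charge, at B3LYP-D3(BJ)/def2-SVP. On that scale N2-H2 has covered 45% of the way to its product bond order at the transition state, and N9-H2 has covered 43% of the way to its product bond order. For the skeleton, C6-C8 has covered 67% of the way to its product bond order. The three bonds that only change their order stand, in the computed structure, at a C8-N2 bond order of 1.48, a C6-C3 bond order of 1.36 and a C3-N9 bond order of 1.35. Averaged over the ring, on average the three forming and breaking bonds stand at 52% of their change in bond order. Regarding the place of the saddle point on the path, the blind forecast that the transition state would be central holds: the transition state is central.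

There remains the energy. A convention is needed here: unless something else is named, an energy here is an electronic energy at ωB97M-V/def2-TZVP on geometries from B3LYP-D3(BJ)/def2-SVP in the gas phase, and a barrier is counted from the minimum at the reactant end of the path. The products come out with a reaction energy of 19.3 kcal/mol in electronic energy between the minima at the two ends of the path at ωB97M-V/def2-TZVP//B3LYP-D3(BJ)/def2-SVP in the gas phase. For the climb to the saddle point the calculation gives a barrier of 49.3 kcal/mol in electronic energy above the minimum at the reactant end of the path at ωB97M-V/def2-TZVP//B3LYP-D3(BJ)/def2-SVP in the gas phase. Set against this number, the blind forecast of 39.0 kcal/mol for the barrier in electronic energy above the minimum at the reactant end of the path at ωB97M-V/def2-TZVP//B3LYP-D3(BJ)/def2-SVP in the gas phase lies 10.3 kcal/mol under the calculated value.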